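Start with what the drawings show, and ask of each atom only what it carries. In `Fc1cccc([C:9]#[N+:4][O-:7])c1` the carbon C9 bears a meta-fluorophenyl ring and is triply bonded to N4, and N4 carries O7 with its negative formal charge. In `CO[C:2]#[C:3]C` the triple bond joins C2, which bears a methoxy group, to C3, which bears a methyl group. Neither alkyne carbon has a hydrogen, and each keeps its group in the product.

What has to be known next is which end meets which, and the drawings allow two answers. One is the methoxy-bearing carbon at oxygen path, `Fc1cccc([C:9]#[N+:4][O-:7])c1.CO[C:2]#[C:3]C>>CO[c:2]1[o:7][n:4][c:9](-c2cccc(F)c2)[c:3]1C`: C9-C3 forms and O7-C2 forms. This gives the five-membered ring of `COc1onc(-c2cccc(F)c2)c1C`, with the methoxy group on the carbon beside the ring oxygen. The other is the methoxy-bearing carbon at carbon path, `Fc1cccc([C:9]#[N+:4][O-:7])c1.CO[C:2]#[C:3]C>>CO[c:2]1[c:9](-c2cccc(F)c2)[n:4][o:7][c:3]1C`: C9-C2 forms and O7-C3 forms. This gives `COc1c(-c2cccc(F)c2)noc1C`, with the methyl group on the carbon beside the ring oxygen. Nothing in the drawings gives a barrier.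

What could be argued from the structures alone? The forecaster reasoned that the methoxy group would push electron density onto C3 and leave C2 electron-poor. The forecaster judged that C9 would be the electrophilic end of its molecule and O7 the nucleophilic end. The forecaster reasoned that C3 should meet C9, while O7 should close onto C2. The other pairing should bring O7 and C3 together as two electron-rich centres. It should also set the electrophilic C9 against the electron-poor C2. The forecaster expected that the methoxy-bearing carbon at oxygen path would have the lower barrier.

The setting, unless another is named: electronic energy, ωB97M-V/def2-TZVP//B3LYP-D3(BJ)/def2-SVP, the gas phase, with a barrier measured from the separated molecules. The blind forecast that the methoxy-bearing carbon at oxygen path would have the lower barrier does not hold: the barrier in electronic energy above the separated molecules at ωB97M-V/def2-TZVP//B3LYP-D3(BJ)/def2-SVP in the gas phase on the methoxy-bearing carbon at oxygen path, 15.3 kcal/mol, and that on the methoxy-bearing carbon at carbon path, 15.9 kcal/mol, are about the same.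

Two barriers say nothing yet about the structures behind them, so a sceptic goes to the saddle points. Bond orders are Wiberg bond orders in the IAO basis and charges are IAO charges, at B3LYP-D3(BJ)/def2-SVP. On each path the reacting atoms form a ring of five atoms at the transition state. What are the distances across that ring? One saddle point shows C9-C3 at 2.23 Å and O7-C2 at 2.50 Å at the transition state of the methoxy-bearing carbon at oxygen path. The other shows C9-C2 at 2.25 Å and O7-C3 at 2.37 Å at the transition state of the methoxy-bearing carbon at carbon path. Where on the way to the products do these structures stand? The transition state is early in both paths.

How wide, then, is the gap between the barriers? The barrier in electronic energy above the separated molecules at ωB97M-V/def2-TZVP//B3LYP-D3(BJ)/def2-SVP in the gas phase of the methoxy-bearing carbon at carbon path and that of the methoxy-bearing carbon at oxygen path lie 0.6 kcal/mol apart, which counts as about the same. What may be said of the two paths from a gap of that size? The methoxy-bearing carbon at oxygen path and the methoxy-bearing carbon at carbon path lie too close to name a winner.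

What still sets the two saddle points apart? The charges are the next thing to check, beginning with the carbon that carries the fluorophenyl ring: the charge on C9 at the transition state of the methoxy-bearing carbon at oxygen path, 0.03 e, and that at the transition state of the methoxy-bearing carbon at carbon path, 0.03 e, are about the same. At the oxygen end, the charge on O7 at the transition state of the methoxy-bearing carbon at carbon path, -0.30 e, is more positive than that at the transition state of the methoxy-bearing carbon at oxygen path, -0.37 e. And the two carbons of the former triple bond? One saddle point has C2 with a charge of 0.17 e at the transition state of the methoxy-bearing carbon at oxygen path and C3 with a charge of -0.15 e. The other has C2 with a charge of 0.08 e at the transition state of the methoxy-bearing carbon at carbon path and C3 with a charge of -0.08 e.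

The two products are different molecules, and their energies need checking as well. The reaction energy in electronic energy between the separate, relaxed molecules of the two sides at ωB97M-V/def2-TZVP//B3LYP-D3(BJ)/def2-SVP in the gas phase on the methoxy-bearing carbon at oxygen path, -93.5 kcal/mol, is lower than that on the methoxy-bearing carbon at carbon path, -89.6 kcal/mol.

One doubt remains: how much do the barriers hang on the method? The barrier in electronic energy above the separated molecules at B3LYP-D3(BJ)/def2-SVP in the gas phase on the methoxy-bearing carbon at oxygen path, 10.9 kcal/mol, and that on the methoxy-bearing carbon at carbon path, 11.3 kcal/mol, are about the same.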